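I take the step as drawn: `[BH3-:3][NH3+:8].N#CC[N:6]=[CH2:5]>>[BH2:3][NH2:8].N#CC[NH:6][CH3:5]`. The forecaster pictured one cyclic transition state in which H3 would pass from B3 to C5 and H8 would pass from N8 to N6.

I pin down the drawing before going on. The step drawn here, read from left to right, is a transfer of two hydrogens from an amine borane to an imine. Partner A is `[BH3-:3][NH3+:8]`, which bears H8, B3, H3 and N8, and partner B is `[CH2:5]=[N:6]CC#N`, which bears C5 and N6. B3 and N8 are joined to each other and each carries three hydrogens. C5 is doubly bonded to N6. N6 also bears a methylene group with a cyano group on it. Now I list the changes. H8-N8 and B3-H3 break. H8-N6 and H3-C5 form. C5-N6 drops to a single bond.

I follow the forecaster's line on the barrier. The forecaster assumed that B3-H3 would have to stretch a good deal at the saddle point. It reasoned that the back-donation stabilising the product would be only partly developed there. It judged that both points would push the barrier up. The forecaster reasoned that the cyano group would lower the basicity of N6 and make C5 more electrophilic, and that the net effect on the barrier would be small.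

Next comes its line on geometry. The forecaster argued that the boron-hydrogen bond would be weak and polarisable. H3 should then already sit close to C5. H8 should sit farther from N6 and still lean toward N8. The forecaster concluded that both forming bonds would be partly made and that neither would be near completion. It expected a transition state neither early nor late but central.

Now I turn to the calculation and take one item at a time. The path runs in one stage. The saddle point has a single imaginary frequency of 858i cm-1.

I ask about the forming bonds one by one. The optimised structure has an H8-N6 distance of 1.48 Å at the transition state. The forecast of 1.55 Å for H8-N6 was 0.07 Å too long, which counts as a hit. The same structure has an H3-C5 distance of 1.40 Å. The forecast of 1.45 Å for H3-C5 was 0.05 Å too long, which counts as a hit.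

I move to the bonds being lost. They start from an H8-N8 distance of 1.03 Å at the reactant end of the path and a B3-H3 distance of 1.23 Å. At the saddle point they stand as an H8-N8 distance of 1.16 Å at the transition state and a B3-H3 distance of 1.38 Å.

How far has each bond come? Charges are IAO charges and bond orders are Wiberg bond orders in the IAO basis, at B3LYP-D3(BJ)/def2-SVP. I check the two bonds between heavy atoms: the saddle point has C5-N6 with a bond order of 1.42 at the transition state and B3-N8 with a bond order of 0.92. Now the hydrogen on the nitrogen side. H8-N6 has made 29% of its change in bond order. H8-N8 has made 29% of its change in bond order. Along the path H8-N6 and H8-N8 change together. Now the hydrogen on the boron side. H3-C5 has made 45% of its change in bond order at the transition state. B3-H3 has made 48% of its change in bond order. I put all four on one scale. On average the four forming and breaking bonds stand at 38% of their change in bond order. The blind forecast that the transition state would be central does not hold: this is an early transition state.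

Charge is the next question. Partner A has given up 0.23 e of charge at the transition state, and partner B has taken up 0.23 e of charge at the transition state. I compare single atoms at the two points. The computed values are B3 with a charge of -0.35 e at the reactant end of the path and then B3 with a charge of -0.18 e at the transition state. For the imine nitrogen they are N6 with a charge of -0.26 e at the reactant end of the path and then N6 with a charge of -0.41 e at the transition state.

Energies remain. The level is B3LYP-D3(BJ)/def2-TZVP//B3LYP-D3(BJ)/def2-SVP in the gas phase and the energies are given in electronic energy, unless something else is named; a barrier is counted from the complex of the two partners. In the calculation the step has a reaction energy in electronic energy between the minima at the two ends of the path at B3LYP-D3(BJ)/def2-TZVP//B3LYP-D3(BJ)/def2-SVP in the gas phase that comes to -29.0 kcal/mol. Now the climb itself. The calculation gives a barrier of 14.4 kcal/mol in electronic energy above the complex of the two partners at B3LYP-D3(BJ)/def2-TZVP//B3LYP-D3(BJ)/def2-SVP in the gas phase. The blind forecast of 24.0 kcal/mol for the barrier in electronic energy above the complex of the two partners at B3LYP-D3(BJ)/def2-TZVP//B3LYP-D3(BJ)/def2-SVP in the gas phase was 9.6 kcal/mol too high.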